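A five-membered ring diene that carries chlorine on one end carbon of its diene meets an aldehyde whose carbonyl carbon holds a trifluoromethyl group: `Cl[C:3]1=[CH:9][CH:6]=[CH:7]C1.FC(F)(F)[CH:1]=[O:2]>>FC(F)(F)[C@H:1]1[C@@H:7]2C[C@@:3](Cl)([CH:9]=[CH:6]2)[O:2]1`. Two bonds form, C7-C1 and C3-O2, and a bicyclic ether with one oxygen bridge results. The reacting atoms make a ring of six at the endo transition state.

In the calculation, the reactant end of the path is one complex in which the two partners lie side by side.

Bond by bond, the Wiberg order (IAO basis, at B3LYP-D3(BJ)/def2-SVP) at the reactant end of the path, then at the transition state, then at the product end: C7-C1 0.03, 0.52, 0.95; C3-O2 0.01, 0.24, 0.89; C6-C9 1.13, 1.44, 1.89; C7-C6 1.76, 1.31, 1.01; C9-C3 1.73, 1.41, 0.99; C1-O2 1.94, 1.43, 0.96.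

C7-C1 joins the unsubstituted end carbon of the diene to the carbonyl carbon, and C3-O2 joins the chlorine-bearing carbon to the carbonyl oxygen. The computed orders show that of the bonds that form or break, C7-C1, which forms, has come furthest at the transition state, 54% of its change in bond order, and C3-O2, which forms, least, 26%.

In the mode that belongs to the single imaginary frequency of 415i cm-1 at the transition state, C7-C1 has the largest share of the stretching of the two forming bonds: 74%.

In e, and once more in the order reactant end of the path, transition state, product end, the labelled atoms bear these IAO charges, at B3LYP-D3(BJ)/def2-SVP: C7 -0.16, -0.14, -0.12; C6 -0.14, -0.08, -0.14; C9 -0.17, -0.15, -0.16; C3 0.00, 0.10, 0.21; C1 0.21, 0.11, 0.04; O2 -0.33, -0.48, -0.40.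

O2 is the oxygen of the aldehyde, drawn with a double bond to C1 on the reactant side and as the ether bridge between C1 and C3 on the product side. By the computed charges, among the labelled atoms O2 has become more negative by 0.15 e on the way to the transition state, more than any other.

C3 is the ring carbon that holds chlorine, with the ring methylene group on one side and C9 on the other. On the same stretch of the path, the largest shift toward positive charge among the labelled atoms on the way to the transition state is C3's: 0.10 e.

Added up over the changing bonds that end at one atom, the Wiberg orders at the reactant end of the path, at the transition state and at the product end come to: O2 (C3-O2 and C1-O2): 1.95, 1.67, 1.85, lowest at the transition state; C3 (C3-O2 and C9-C3): 1.74, 1.65, 1.88, at the transition state neither lowest nor highest by as much as 0.10.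

For the diene and the aldehyde, the saddle point of this ring closure stands at a barrier in electronic energy above the separated molecules at ωB97M-V/def2-TZVP//B3LYP-D3(BJ)/def2-SVP in the gas phase that comes to 10.3 kcal/mol.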